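Before any number is trusted, what do the structures themselves say? In `CCC[C@@H:6](C)[C:5]#[N:7]` the carbon C6 carries a methyl group, a propyl chain, one hydrogen and the cyano group, which it holds through C5; N7 sits at the outer end of the triple bond and touches nothing else. In `CCC[C@@H:6](C)[N+:7]#[C-:5]` the same two atoms are still triply bonded, but now N7 is the one attached to C6, with a formal positive charge, and C5 is the terminal atom, with a formal negative charge. The whole step is `CCC[C@@H:6](C)[C:5]#[N:7]>>CCC[C@@H:6](C)[N+:7]#[C-:5]`. Read off the drawing, C6-C5 breaks and C6-N7 forms, and the two-atom unit ends up turned end for end on a carbon whose other three partners stay as they are.

What has to be known next? How high the saddle point lies above the nitrile, and how that height differs when other levels are applied to the same optimised structures. A convention is needed before any energy can be quoted: what follows is electronic energy at B3LYP-D3(BJ)/def2-SVP in the gas phase wherever nothing else is named, with each barrier counted from the minimum at the reactant end of the path.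

How high is the climb at the level that found the geometry? The saddle point located for this migration corresponds to a barrier of 62.0 kcal/mol in electronic energy above the minimum at the reactant end of the path at B3LYP-D3(BJ)/def2-SVP in the gas phase.

What does a single point with the dispersion term left out yield? Such an evaluation returns a barrier of 62.5 kcal/mol in electronic energy above the minimum at the reactant end of the path at B3LYP/def2-SVP//B3LYP-D3(BJ)/def2-SVP in the gas phase.

And with the remaining level, which differs in both its parts? Here the calculation gives a barrier of 57.0 kcal/mol in electronic energy above the minimum at the reactant end of the path at ωB97M-V/def2-TZVP//B3LYP-D3(BJ)/def2-SVP in the gas phase.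

What separates the two ends of the path? The geometry's own level has a reaction energy in electronic energy between the minima at the two ends of the path at B3LYP-D3(BJ)/def2-SVP in the gas phase that comes to 18.3 kcal/mol. The single point that omits the dispersion term has a reaction energy in electronic energy between the minima at the two ends of the path at B3LYP/def2-SVP//B3LYP-D3(BJ)/def2-SVP in the gas phase that comes to 18.6 kcal/mol. The third level has a reaction energy in electronic energy between the minima at the two ends of the path at ωB97M-V/def2-TZVP//B3LYP-D3(BJ)/def2-SVP in the gas phase that comes to 18.9 kcal/mol.

Which share of the barrier belongs to the dispersion term? For this saddle point, at B3LYP-D3(BJ)/def2-SVP, in electronic energy, the D3(BJ) dispersion term moves the barrier, counted from the minimum at the reactant end of the path, by 0.5 kcal/mol, which counts as about the same.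

What is the shift to the third level? Computed on the same structures, going from B3LYP-D3(BJ)/def2-SVP to ωB97M-V/def2-TZVP//B3LYP-D3(BJ)/def2-SVP, in electronic energy in the gas phase, lowers the barrier, counted from the minimum at the reactant end of the path, by 5.0 kcal/mol.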